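Let's begin with the drawing, and I want you to read it with me: `C/[N+:6]([CH2-:9])=[CH:5]/c1ccc([N+](=O)[O-])cc1.Cl[C:3]#[CH:8]>>C[N:6]1[CH2:9][CH:8]=[C:3](Cl)[C@@H:5]1c1ccc([N+](=O)[O-])cc1`. Start with the left-hand partner. C5 carries a benzene ring, and that ring carries a nitro group opposite the point of attachment. N6 stands next to C5; it carries a methyl group and the formal positive charge. C9 is the other neighbour of N6, a methylene end with the formal negative charge. Now the right-hand partner: C3 carries the chlorine, C8 carries one hydrogen, and a triple bond joins the two. The step drawn here, read from left to right, is a 1,3-dipolar cycloaddition of an azomethine ylide to an alkyne.

What can you read off for the bonds? C5-C3 forms and C9-C8 forms, two new bonds; the C5-N6 double bond drops to a single bond, and on the right of the arrow C3 and C8 are joined by a double bond. C3 keeps its chlorine there, and C5 keeps its ring and is drawn as a stereocentre. What about the hydrogens? C5 has one, C9 has two, C8 has one, and all of them stay where they are on the right of the arrow. The methyl group stays on N6, and neither N6 nor C9 carries a formal charge there. The product holds a five-membered ring with the nitrogen in it.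

The height of the climb and the place of the transition state are what the drawing leaves open. From here on, energies are given in electronic energy at B3LYP-D3(BJ)/def2-SVP in the gas phase and a barrier is counted from the complex of the two partners, unless something else is named. Bond orders are Wiberg bond orders in the IAO basis.

How high is the climb, then? You are looking at a barrier of 5.5 kcal/mol above the complex of the two partners, in electronic energy at B3LYP-D3(BJ)/def2-SVP in the gas phase. Beside it stands a barrier of 6.3 kcal/mol above the complex of the two partners, in electronic energy at ωB97M-V/def2-TZVP//B3LYP-D3(BJ)/def2-SVP in the gas phase.

Now keep your eye on C5-C3 and C9-C8, the two bonds drawn as new. At 23% of the stretch of the path in which the bonds change, the electronic energy at B3LYP-D3(BJ)/def2-SVP in the gas phase is 5.5 kcal/mol above the complex of the two partners, with C5-C3 at 2.56 Å (bond order 0.17), C9-C8 at 2.43 Å (0.22).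

Where does the transition state lie? 23% of the stretch of the path in which the bonds change lies before the transition state. The two forming bonds have made 18% of their change in bond order at the transition state, on average: by that measure (under 40% early, over 60% late) it is early; where it lies on the way, in per cent of the stretch, is another measure. The path runs in one stage.

Go on along the path, and stay with the same two labels, C5-C3 and C9-C8. At 76% of the stretch of the path in which the bonds change, the electronic energy at B3LYP-D3(BJ)/def2-SVP in the gas phase is 37.7 kcal/mol below the complex of the two partners, with C5-C3 at 1.94 Å (bond order 0.74), C9-C8 at 1.77 Å (0.87). The path goes on beyond the point at 76% of that stretch: the energy there is still 42.3 kcal/mol above the minimum at the product end of the path. The step comes with a reaction energy of -80.0 kcal/mol between the minima at the two ends of the path, in electronic energy at B3LYP-D3(BJ)/def2-SVP in the gas phase.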